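The bonds to make and the bonds to give up can all be read from the drawing: `COC(=O)[C:9](C#N)=[N+:8]=[N-:6].CC(=O)O[CH:5]=[CH2:2]>>COC(=O)[C@@:9]1(C#N)[N:8]=[N:6][C@H:5](OC(C)=O)[CH2:2]1`. C9-C2 forms and N6-C5 forms, so two new single bonds join the partners. No bond breaks outright. C9-N8 drops to a single bond, and C2-C5 drops to a single bond. N8-N6 is drawn as a double bond on both sides of the arrow.

On the left stands the diazo compound `COC(=O)[C:9](C#N)=[N+:8]=[N-:6]`. Its carbon C9 carries a methyl ester and a cyano group, and the diazo group is attached there as the chain C9, N8, N6, with a formal plus on N8 and a formal minus on N6. Its partner is the alkene `[CH2:2]=[CH:5]OC(C)=O`: C5 is the alkene carbon that carries the acetate oxygen, and C2 is the methylene end.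

Which end goes to which? The product answers that: `COC(=O)[C@:9]1(C#N)[CH2:2][C@@H:5](OC(C)=O)[N:6]=[N:8]1`. The methylene carbon C2 ends up bonded to C9, and C5, with its acetate, ends up bonded to the terminal nitrogen N6. Walk round the product ring and you pass C9, N8, N6, C5, C2 and come back to C9: a five-membered ring with a nitrogen-nitrogen double bond in it. The formal charges are gone from the drawing. C9 now has four neighbours, none of them hydrogen: the ester carbon, the cyano carbon, N8 and C2. The ester, the cyano group and the acetate come through the step with their own bonds as drawn. At the saddle point the five reacting atoms form a ring, and the carbonyl group of the methyl ester lies s-cis to the C9-N8 bond. How high is that pass?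

Each number in a solvent rests on single points at the gas-phase geometries, in electronic energy at B3LYP-D3(BJ)/def2-SVP, and is set against the gas phase; the barrier is counted from the complex of the two partners; up to 0.5 kcal/mol counts as about the same. For this ring closure the calculation finds a barrier of 23.0 kcal/mol in the gas phase. C9 carries the ester and cyano groups in every structure of this step. The conductor-like model lowers the barrier by 0.5 kcal/mol in acetonitrile and lowers it by 0.2 kcal/mol in toluene: both count as about the same as in the gas phase. SMD lowers the barrier by 1.4 kcal/mol in acetonitrile and lowers it by 0.7 kcal/mol in toluene. C2 is the one ring carbon with two hydrogens in the product. The two continuum models part most for acetonitrile: SMD gives a barrier 0.9 kcal/mol lower than the conductor-like model. The charges are IAO charges. The labelled atoms are C9, the carbon bearing the ester and cyano groups, N8 and N6, the two nitrogens of the diazo group, and C5 and C2, the two alkene carbons; at them C9-C2 forms, N6-C5 forms, C9-N8 drops to a single bond, and C2-C5 drops to a single bond. Signs aside, the labelled atoms bear 0.27 e less charge at the transition state than at the reactant end of the path. In every 100 steps computed alike whose labelled atoms bear over 0.10 e less charge, signs aside, at the transition state, acetonitrile in the conductor-like model lowers the barrier in 31, raises it in 32 and leaves it about the same in 37: this step belongs to the 37 with about the same barrier; in SMD acetonitrile lowers this step's barrier.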